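At the reactant end of the path, before any bond has started to change, the step stands as drawn: `Brc1ccc([C@@H:7]([C:5]#[CH:1])[O:2][CH:3]=[CH2:8])cc1>>Brc1ccc([CH:7]=[C:5]=[CH:1][CH2:8][CH:3]=[O:2])cc1`.

As drawn, from left to right, this step is a propargyl Claisen-type [3,3]-sigmatropic rearrangement to an allene.

What is the starting molecule? It is `[CH:1]#[C:5][C@@H:7]([O:2][CH:3]=[CH2:8])c1ccc(Br)cc1`, and its reacting atoms hang on a single carbon, C7. C7 carries four groups: one hydrogen, a para-bromophenyl ring, the alkyne carbon C5 and the oxygen O2. It is drawn as a stereocentre. C5 is triple-bonded to C1, a terminal carbon with one hydrogen. O2 links C7 to C3, which bears one hydrogen and is double-bonded to C8, a terminal methylene. The reacting atoms therefore run in a chain: C1, C5, C7, O2, C3, C8. The two ends of this chain, C1 and C8, share no bond in the reactant.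

What is the product? It is `[O:2]=[CH:3][CH2:8][CH:1]=[C:5]=[CH:7]c1ccc(Br)cc1`, an open chain with an aldehyde group at one end and an allene at the other. C3 bears its hydrogen and is double-bonded to O2. C8 is now a methylene between C3 and C1. C1, C5 and C7 make up the allene: C1 bears one hydrogen and C8, C5 bears no hydrogen, and C7 bears one hydrogen and the para-bromophenyl ring.

Which bonds form and break? One bond forms and one breaks. C8-C1 forms and joins the two ends of the chain. O2-C7 breaks and parts the oxygen from the carbon that bears the ring.

What becomes of the other bonds of the chain? C3-O2 rises to a double bond. C7-C5 rises to a double bond. C8-C3 drops to a single bond. C5-C1, a triple bond in the reactant, drops to a double bond. The count of changed bonds comes to six.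

Does anything else move? Each hydrogen stays on its carbon. The bromine stands at the para position of the ring, and the ring keeps all its bonds.

What shape do the reacting atoms take on the way? At the saddle point they form a ring of six atoms: C1, C5, C7, O2, C3 and C8.

How far have C8-C1 and O2-C7 come at that saddle point, and where does this step stand among its like?

A bond's progress is the share made of its change in Wiberg bond order from end to end of the path; the energies, electronic, in the gas phase, at B3LYP-D3(BJ)/def2-SVP, count from the minimum at the reactant end of the path.

This step's barrier is 22.9 kcal/mol and its reaction energy -29.1 kcal/mol.

At the saddle point C8-C1 measures 2.44 Å (bond order 0.23) and O2-C7 measures 1.90 Å (bond order 0.44).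

At the saddle point the two forming and breaking bonds have come 38% of their way on the mean; its class, 120 steps computed alike, has a median of 38%, with eight of ten from 32% to 41%: this step lies inside that span.

Up to a reaction energy of -24.9 kcal/mol, their median, these steps make up the more downhill half, with saddle points at a median of 37%; the other half at 40%: in this class the bonds have come less far at the saddle points of the more downhill steps; this step is of the more downhill half.

Its class beside two others computed alike, in the order of their median reaction energies; each gives that median and the median of how far the bonds have come at the saddle points: a diimide reduction of an alkyne, 67 steps: -89.5 kcal/mol, 15%; this step's class, 120 steps: -24.9 kcal/mol, 38%; a Diels-Alder reaction of an azine with an alkene, 210 steps: -7.0 kcal/mol, 42%.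

Eight of ten or more of the steps of this step's class keep within 6 points of its median; allow for as much on a next step of the class; less far the more downhill that next step is. At the more reliable ωB97M-V/def2-TZVP the median reaction energy for the Diels-Alder reaction of an azine with an alkene would be about -13 kcal/mol in place of -7.0 kcal/mol.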